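How much does the barrier of this step depend on the level of theory I choose?

Start with the bonds of the step as drawn, `C[Si](C)(C)c1ccc[n:4][c:1]1[N:8]=[N+:7]=[N-:9]>>C[Si](C)(C)c1ccc[n:4]2[c:1]1[n:8][n:7][n:9]2`. N4-N9 forms: the ring nitrogen N4 bonds to the end nitrogen N9 of the azide group. That is the one new bond in the drawing, and no bond breaks. C1-N8 and N7-N9 are present on both sides. On the left, N7 carries a positive and N9 a negative formal charge; on the right, neither does. The product has a new five-membered ring fused to the six-membered ring, and the trimethylsilyl group stays on its ring carbon. The step drawn here, read from left to right, is an azide-tetrazole ring closure.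

The saddle point and the minima on both sides were optimised at B3LYP-D3(BJ)/def2-SVP, and every other level here is a single point on those geometries. So three things are open. What does each other level do to the barrier of this one saddle point? How high is that barrier at each level? What reaction energy does each level give?

For the numbers, what follows is electronic energy at B3LYP-D3(BJ)/def2-SVP in the gas phase wherever nothing else is named, with each barrier counted from the reactant at its lowest located minimum.

Two of the other levels keep the functional of the geometry and change the basis set. Taking them in turn, going from B3LYP-D3(BJ)/def2-SVP to B3LYP-D3(BJ)/6-31G(d)//B3LYP-D3(BJ)/def2-SVP, in electronic energy in the gas phase, lowers the barrier, counted from the reactant at its lowest located minimum, by 2.5 kcal/mol. Next, going from B3LYP-D3(BJ)/def2-SVP to B3LYP-D3(BJ)/def2-TZVP//B3LYP-D3(BJ)/def2-SVP, in electronic energy in the gas phase, moves the barrier, counted from the reactant at its lowest located minimum, by 0.2 kcal/mol, which counts as about the same. The three remaining levels use another functional. For the first of them, going from B3LYP-D3(BJ)/def2-SVP to PBE0-D3(BJ)/def2-TZVP//B3LYP-D3(BJ)/def2-SVP, in electronic energy in the gas phase, moves the barrier, counted from the reactant at its lowest located minimum, by 0.1 kcal/mol, which counts as about the same. Then, going from B3LYP-D3(BJ)/def2-SVP to ωB97M-V/def2-TZVP//B3LYP-D3(BJ)/def2-SVP, in electronic energy in the gas phase, moves the barrier, counted from the reactant at its lowest located minimum, by 0.1 kcal/mol, which counts as about the same. Last, going from B3LYP-D3(BJ)/def2-SVP to ωB97X-D/6-311+G(d,p)//B3LYP-D3(BJ)/def2-SVP, in electronic energy in the gas phase, moves the barrier, counted from the reactant at its lowest located minimum, by 0.8 kcal/mol, which counts as about the same.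

Now the barriers themselves, beginning with the geometry's own level and then in the same order: The barrier in electronic energy above the reactant at its lowest located minimum in the gas phase, always with the saddle point and the minima on both sides as optimised at B3LYP-D3(BJ)/def2-SVP, comes to 19.1 kcal/mol at B3LYP-D3(BJ)/def2-SVP, 16.6 kcal/mol at B3LYP-D3(BJ)/6-31G(d), 19.3 kcal/mol at B3LYP-D3(BJ)/def2-TZVP, 19.0 kcal/mol at PBE0-D3(BJ)/def2-TZVP, 19.1 kcal/mol at ωB97M-V/def2-TZVP and 19.8 kcal/mol at ωB97X-D/6-311+G(d,p).

How do the two sides of the step compare? The step carries a -1.1 kcal/mol reaction energy in electronic energy between the separate, relaxed molecules of the two sides at B3LYP-D3(BJ)/def2-SVP in the gas phase. Next stands a -4.4 kcal/mol reaction energy in electronic energy between the separate, relaxed molecules of the two sides at B3LYP-D3(BJ)/6-31G(d)//B3LYP-D3(BJ)/def2-SVP in the gas phase. After it comes a -0.9 kcal/mol reaction energy in electronic energy between the separate, relaxed molecules of the two sides at B3LYP-D3(BJ)/def2-TZVP//B3LYP-D3(BJ)/def2-SVP in the gas phase. Turning to the other functionals, the calculation has a -6.6 kcal/mol reaction energy in electronic energy between the separate, relaxed molecules of the two sides at PBE0-D3(BJ)/def2-TZVP//B3LYP-D3(BJ)/def2-SVP in the gas phase. Then comes a -6.6 kcal/mol reaction energy in electronic energy between the separate, relaxed molecules of the two sides at ωB97M-V/def2-TZVP//B3LYP-D3(BJ)/def2-SVP in the gas phase. The final single point gives a -5.6 kcal/mol reaction energy in electronic energy between the separate, relaxed molecules of the two sides at ωB97X-D/6-311+G(d,p)//B3LYP-D3(BJ)/def2-SVP in the gas phase.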